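The dimethylcarbamoyl member: `CO[C@H:2]1[CH:7]=[C:9](C(=O)N(C)C)[C:5]1=O>>CO/[CH:2]=[CH:7]/[C:9](C(=O)N(C)C)=[C:5]=O`. The cyclopropyl member: `CO[C@H:2]1[CH:7]=[C:9](C2CC2)[C:5]1=O>>CO/[CH:2]=[CH:7]/[C:9](C1CC1)=[C:5]=O`.

The pair shown is made of two reactions of a single class: each time, from left to right as drawn, an electrocyclic ring opening of a cyclobutenone to a vinylketene.

Same in both: a four-membered ring on the left-hand side, with a ring ketone and a methoxy group on it, and an open chain on the right-hand side. Ring atoms in order: C2 carries the methoxy group and a hydrogen, C7 carries a hydrogen, C9 carries the varied group, C5 is the ketone carbon, and C5 is bonded back to C2. The ring double bond is C9-C7. On the right, the chain runs from the methoxy group through C2, C7 and C9 to C5, and C5, bonded to its oxygen, ends the chain as a ketene carbon.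

Changes, the same for both reactions: C5-C2 breaks, and with it the ring is gone. C7-C2 rises to a double bond. C9-C7 drops to a single bond. C5-C9 rises to a double bond.

Changed group: the substituent on C9. The dimethylcarbamoyl member has a dimethylcarbamoyl group there, bonded through its carbonyl carbon; the cyclopropyl member has a cyclopropyl group, bonded through a ring carbon. On both sides it stands on C9, so it sits directly on an atom whose bonds change, and C9 is next to C5, one end of the bond that breaks.

Which member has the lower, that is the more negative, reaction energy is said only for differences above 1.0 kcal/mol; a reaction energy is, for both members, the difference between the reactant and the product, each at its lowest located minimum, left-hand side subtracted from right-hand side; neither the kind of energy nor the medium changes: each number is an electronic reaction energy in the gas phase; the four numbers rest on the structures optimised at B3LYP-D3(BJ)/def2-SVP.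

The dimethylcarbamoyl member has a reaction energy of -7.6 kcal/mol at B3LYP/def2-SVP, the cyclopropyl member one of -4.3 kcal/mol: the dimethylcarbamoyl member is lower in reaction energy by 3.3 kcal/mol.

The dimethylcarbamoyl member's reaction energy at B3LYP-D3(BJ)/def2-SVP amounts to -8.3 kcal/mol, the cyclopropyl member's to -5.2 kcal/mol, so that the dimethylcarbamoyl member lies 3.1 kcal/mol lower.

The cyclopropyl member's reaction energy less the dimethylcarbamoyl member's equals the energy of an exchange on paper, in which the cyclopropyl member's reaction runs forwards and the dimethylcarbamoyl member's backwards.

The dimethylcarbamoyl member's reaction energy shifts by -0.7 kcal/mol between B3LYP/def2-SVP and B3LYP-D3(BJ)/def2-SVP; the cyclopropyl member's shifts by -0.9 kcal/mol; the difference between the two changes by 0.2 kcal/mol, from +3.3 kcal/mol to +3.1 kcal/mol.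

For 350 counted pairs from 307 reactions of the class, a reaction energy shifts by 0.6 kcal/mol in the median, a difference by 0.4 kcal/mol (sizes only); eight in ten differences change by 0.8 kcal/mol at most; of 253 pairs with a lower member at B3LYP/def2-SVP, that member is still the lower at B3LYP-D3(BJ)/def2-SVP in 238, the other one in none, and the call is too close in 15; this pair was itself counted for the class.

For one more pair from the class, carry the difference at B3LYP/def2-SVP over unchanged; eight times out of ten the difference at B3LYP-D3(BJ)/def2-SVP lies within 0.8 kcal/mol of that; of the 253 ranked pairs the ranking survives in 238; one reaction energy alone shifts by 0.6 kcal/mol in the median, more than the 0.4 kcal/mol of a difference but short of double; the accuracy of either level is not what these counts test.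

Held against that rule, this pair's difference changes by 0.2 kcal/mol, within the rule's 0.8 kcal/mol; the dimethylcarbamoyl member stays the lower member, at B3LYP/def2-SVP and at B3LYP-D3(BJ)/def2-SVP.

How often such an estimate holds was counted on some computed cases of the class; for further cases it may hold less often.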